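Start with the four-membered ring of `O=[C:3]1[CH:9]=[C:1](Br)[CH2:7]1`. C3 is the carbonyl carbon and carries the oxygen. C9, next to it, has one hydrogen and a double bond to C1. C1 carries the bromine. C7 is a methylene carbon, bonded to both C1 and C3, and it closes the ring. The carbonyl group and the bromine each stand directly on a ring atom.

The reaction as drawn is `O=[C:3]1[CH:9]=[C:1](Br)[CH2:7]1>>O=[C:3]=[CH:9][C:1](Br)=[CH2:7]`.

As drawn, from left to right, this step is an electrocyclic ring opening of a cyclobutenone to a vinylketene.

Reading the two sides against each other, C3-C7 breaks. C3-C9 rises to a double bond, C1-C7 rises to a double bond, and C9-C1 drops to a single bond. The oxygen stays on C3, the bromine stays on C1, and the ring is gone.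

What does it cost to get over the top? When someone quotes "the barrier" for this one saddle point, which number do they mean? How far apart do the figures sit when the kind of energy, the method or the medium changes?

We need a starting figure. What follows is electronic energy at ωB97M-V/def2-TZVP on geometries from B3LYP-D3(BJ)/def2-SVP in the gas phase, with each barrier counted from the reactant at its lowest located minimum, wherever nothing else is named. On that footing, the calculation gives a barrier of 26.4 kcal/mol at ωB97M-V/def2-TZVP//B3LYP-D3(BJ)/def2-SVP in the gas phase, in electronic energy, above the reactant at its lowest located minimum.

Now change the kind of energy, one step at a time. Putting in zero-point energy gives a barrier of 24.7 kcal/mol at ωB97M-V/def2-TZVP//B3LYP-D3(BJ)/def2-SVP in the gas phase, in electronic energy with zero-point energy, above the reactant at its lowest located minimum. The enthalpy version is a barrier of 24.7 kcal/mol at ωB97M-V/def2-TZVP//B3LYP-D3(BJ)/def2-SVP in the gas phase, in enthalpy, above the reactant at its lowest located minimum. Free energy comes next, as a barrier of 24.6 kcal/mol at ωB97M-V/def2-TZVP//B3LYP-D3(BJ)/def2-SVP in the gas phase, in free energy (harmonic, 1 atm), above the reactant at its lowest located minimum.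

The treatment of low modes after Grimme gives each vibration an entropy between that of a harmonic oscillator and that of a free rotor, closer to the rotor the softer the vibration, while zero-point energy and enthalpy stay harmonic. With that treatment in place, the calculation has a barrier of 24.6 kcal/mol at ωB97M-V/def2-TZVP//B3LYP-D3(BJ)/def2-SVP in the gas phase, in free energy (low modes after Grimme, 1 atm), above the reactant at its lowest located minimum. Back on the harmonic treatment, a switch of standard state gives a barrier of 24.6 kcal/mol at ωB97M-V/def2-TZVP//B3LYP-D3(BJ)/def2-SVP in the gas phase, in free energy (harmonic, 1 M), above the reactant at its lowest located minimum. Making both changes gives a barrier of 24.6 kcal/mol at ωB97M-V/def2-TZVP//B3LYP-D3(BJ)/def2-SVP in the gas phase, in free energy (low modes after Grimme, 1 M), above the reactant at its lowest located minimum.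

Now hold the geometries fixed and change the method. Side by side, the barrier in electronic energy above the reactant at its lowest located minimum in the gas phase, always with the saddle point and the minima on both sides as optimised at B3LYP-D3(BJ)/def2-SVP, comes to 23.2 kcal/mol at B3LYP-D3(BJ)/def2-SVP, 24.0 kcal/mol at B3LYP/6-31G(d), 26.3 kcal/mol at PBE0-D3(BJ)/def2-SVP, 28.5 kcal/mol at ωB97X-D/def2-SVP and 26.4 kcal/mol at ωB97M-V/def2-TZVP.

Each method can also be held up against the one that made the geometries. Set against B3LYP-D3(BJ)/def2-SVP, B3LYP/6-31G(d)//B3LYP-D3(BJ)/def2-SVP moves the barrier, counted from the reactant at its lowest located minimum, by 0.8 kcal/mol: the two values count as about the same; both barriers are in electronic energy in the gas phase. Next, set against B3LYP-D3(BJ)/def2-SVP, PBE0-D3(BJ)/def2-SVP//B3LYP-D3(BJ)/def2-SVP raises the barrier, counted from the reactant at its lowest located minimum, by 3.1 kcal/mol; both barriers are in electronic energy in the gas phase. Then, set against B3LYP-D3(BJ)/def2-SVP, ωB97X-D/def2-SVP//B3LYP-D3(BJ)/def2-SVP raises the barrier, counted from the reactant at its lowest located minimum, by 5.3 kcal/mol; both barriers are in electronic energy in the gas phase.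

Solvent comes last, with two continuum models for each of two solvents. Going from the gas phase to a conductor-like polarizable continuum model of toluene at B3LYP-D3(BJ)/def2-SVP, in electronic energy, moves the barrier, counted from the reactant at its lowest located minimum, by 0.9 kcal/mol: the two values count as about the same. With the other model of that solvent, going from the gas phase to the SMD (solvation model based on density) continuum model of toluene at B3LYP-D3(BJ)/def2-SVP, in electronic energy, raises the barrier, counted from the reactant at its lowest located minimum, by 1.8 kcal/mol. Changing the solvent, going from the gas phase to a conductor-like polarizable continuum model of acetonitrile at B3LYP-D3(BJ)/def2-SVP, in electronic energy, raises the barrier, counted from the reactant at its lowest located minimum, by 1.6 kcal/mol. With its other model, going from the gas phase to the SMD (solvation model based on density) continuum model of acetonitrile at B3LYP-D3(BJ)/def2-SVP, in electronic energy, raises the barrier, counted from the reactant at its lowest located minimum, by 2.4 kcal/mol.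

That leaves the question of where the ring opening lands.

The step has a -1.9 kcal/mol reaction energy at B3LYP-D3(BJ)/def2-SVP in the gas phase, in electronic energy, between the minima at the two ends of the path.

The step shows a -0.5 kcal/mol reaction energy at ωB97M-V/def2-TZVP//B3LYP-D3(BJ)/def2-SVP in the gas phase, in electronic energy, between the minima at the two ends of the path.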